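`[CH3:3][OH:6].C/[N:5]=[CH:8]/c1ccoc1`

This case is best approached from the structures. On the imine, N5 carries a methyl group, and C8 carries a furan ring and one hydrogen. On the alcohol, C3 carries three hydrogens, among them H3, and no alkyl group, and O6 carries H6. The reaction as drawn is `[CH3:3][OH:6].C/[N:5]=[CH:8]/c1ccoc1>>[CH2:3]=[O:6].C[NH:5][CH2:8]c1ccoc1`. The step drawn here, read from left to right, is an uncatalysed transfer of two hydrogens from an alcohol to an imine. H3-C8 and H6-N5 form, and H3-C3 and O6-H6 break. C8-N5 drops to a single bond and C3-O6 rises to a double bond.

From the structures one would expect H6 to move as a proton from O6 to N5, and H3 should move as a hydride from C3 to C8. The forecaster judged that the alcohol would be a poor hydride donor, and it reasoned that the lack of a catalyst would weigh on the barrier. The forecaster expected O6-H6 to change before H3-C3. It reasoned that partial loss of H6 would build alkoxide character on O6, and that this would make C3 willing to release H3. The forecaster pictured a path in two stages, with the motion of H6 as the first and the motion of H3 as the second. The forecaster concluded that the transition state would be late, because the step should cost energy overall and the hydride transfer should be the demanding part.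

In what follows, energies are given in electronic energy at B3LYP-D3(BJ)/def2-SVP in the gas phase, unless something else is named, and a barrier is counted from the complex of the two partners. Throughout, bond orders are Wiberg bond orders in the IAO basis and charges are IAO charges.

For the bonds at H6 and H3, 2% into the stretch of the path in which the bonds change, the electronic energy at B3LYP-D3(BJ)/def2-SVP in the gas phase stands at 17.5 kcal/mol above the complex of the two partners; H3-C8 is 1.92 Å long (bond order 0.05), H6-N5 is 1.57 Å long (0.17), H3-C3 is 1.11 Å long (0.90), O6-H6 is 0.99 Å long (0.71). Of O6-H6 and H3-C3, which changes first? The blind forecast that O6-H6 would change before H3-C3 along the path holds: along the path O6-H6 changes before H3-C3. In the calculation, O6-H6 is half changed at 32% of the stretch of the path in which the bonds change, and H3-C3 is half changed at 51% of that stretch. For the new N-H bond, along the path H6-N5 changes before H3-C3, and along the path H3-C8 lags behind H6-N5. How many stages does the path have? The blind forecast that the path would run in two stages does not hold: the path has a single stage.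

Where does the transition state lie? The transition state comes at 45% of the stretch of the path in which the bonds change. On its position by bond order, the blind forecast that the transition state would be late does not hold: the four forming and breaking bonds have made 55% of their change in bond order at the transition state, on average: by that measure (under 40% early, over 60% late) it is central; where it lies on the way, in per cent of the stretch, is another measure. The climb to this saddle point comes out as a barrier of 40.3 kcal/mol in electronic energy above the complex of the two partners at ωB97M-V/def2-TZVP//B3LYP-D3(BJ)/def2-SVP in the gas phase. Beside it stands a barrier of 36.2 kcal/mol in electronic energy above the complex of the two partners at B3LYP-D3(BJ)/def2-SVP in the gas phase. The blind forecast of 40.0 kcal/mol for the barrier in electronic energy above the complex of the two partners at B3LYP-D3(BJ)/def2-SVP in the gas phase lies 3.8 kcal/mol over the calculated value.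

Turning again to the bonds at H6 and H3, 75% into the stretch of the path in which the bonds change, the electronic energy at B3LYP-D3(BJ)/def2-SVP in the gas phase stands at 24.7 kcal/mol above the complex of the two partners; H3-C8 is 1.16 Å long (bond order 0.77), H6-N5 is 1.02 Å long (0.82), H3-C3 is 1.69 Å long (0.14), O6-H6 is 1.67 Å long (0.08). At 75% of that stretch the path is not yet at its end: the energy there lies 14.5 kcal/mol above the minimum at the product end of the path. The calculation assigns the step a 10.2 kcal/mol reaction energy in electronic energy between the minima at the two ends of the path at B3LYP-D3(BJ)/def2-SVP in the gas phase.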